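`CO[c:9]1[cH:2][cH:3]o[cH:4]1.COC[CH:5]=[O:6]>>COC[C@@H:5]1[C@H:4]2O[C@H:3]([CH:2]=[C:9]2OC)[O:6]1`

`CO[c:9]1[cH:2][cH:3]o[cH:4]1.C[CH:5]=[O:6]>>CO[C:9]1=[CH:2][C@H:3]2O[C@@H:4]1[C@@H:5](C)[O:6]2`

Each of the two reactions drawn here, read from left to right, is a hetero-Diels-Alder reaction of a diene with a heterodienophile.

The single change lies on C5, the carbonyl carbon of the aldehyde: the methoxymethyl member carries a methoxymethyl group there, and the methyl member carries a methyl group. Both members start from one furan, whose ring oxygen joins C3 and C4 and whose C9 bears a methoxy group, with C2 between C9 and C3. The aldehyde of the methoxymethyl member is methoxyacetaldehyde, that of the methyl member acetaldehyde, each with its carbonyl bond C5-O6. In both reactions, two bonds form: C4-C5 and C3-O6. None is drawn as breaking. C5 is thus an atom that gains a bond, and the changed group sits directly on it. C4-C9 drops to a single bond, C2-C3 drops to a single bond, C5-O6 drops to a single bond, and C9-C2 rises to a double bond. Each product is bicyclic: a new six-membered ring runs through C3, C2, C9, C4, C5 and O6, the furan oxygen bridges C3 and C4, and the methoxy group stays on C9.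

Each structure is optimised at B3LYP-D3(BJ)/def2-SVP, and the harmonic frequencies are computed on it at the same level; the zero of both barriers is the separated molecules; a gap is called only where it is larger than 1.0 kcal/mol; the numbers compared are barriers at B3LYP-D3(BJ)/def2-SVP in the gas phase; a free energy here means 298.15 K and an ideal gas at 1 atm for every molecule; the free energy, unlike the electronic energy, counts that two separate molecules give up free motion to reach one saddle point.

The barriers in electronic energy are 14.2 kcal/mol for the methoxymethyl member and 19.2 kcal/mol for the methyl member: the two lie 5.0 kcal/mol apart, and the methoxymethyl member has the lower barrier.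

In free energy the calculation gives 29.8 kcal/mol for the methoxymethyl member and 34.5 kcal/mol for the methyl member: the methoxymethyl member has the lower one, by 4.7 kcal/mol.

Between electronic energy and free energy the two barriers move by +15.6 kcal/mol (the methoxymethyl member) and +15.3 kcal/mol (the methyl member); the gap, the methyl member's barrier less the methoxymethyl member's, goes from +5.0 kcal/mol to +4.7 kcal/mol: a move of 0.3 kcal/mol.

Taking the counted pairs of the class together, 509 pairs of 516 reactions, the sizes of the moves have these medians: 15.2 kcal/mol for a barrier, 0.4 kcal/mol for a gap; for eight of ten gaps the move is 0.7 kcal/mol or less; counted over the 357 pairs whose gap is called in electronic energy: the same order in free energy in 325, the other order in none, too close to call in 32; this pair is among those counted.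

For a further pair of this class, the estimate of the gap in free energy is the gap in electronic energy, to within 0.7 kcal/mol in eight cases of ten; against a gap's 0.4 kcal/mol, a barrier's own median move is 15.2 kcal/mol: twice as much or more; these numbers leave aside how near the harmonic treatment comes to the truth.

With 0.3 kcal/mol, the move of this pair's gap lies within the 0.7 kcal/mol that eight of ten keep; the order of the two holds, with the methoxymethyl member the lower in electronic energy as in free energy.

How often such an estimate holds was counted on some computed cases of the class; for further cases it may hold less often.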